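`[CH2:6]=[O+:3][O-:9].c1ccc(C[CH:5]=[CH2:4])cc1`

C6-C5 and O9-C4 are the two bonds to be made in `[CH2:6]=[O+:3][O-:9].c1ccc(C[CH:5]=[CH2:4])cc1>>c1ccc(C[C@@H:5]2[CH2:6][O:3][O:9][CH2:4]2)cc1`.

As drawn, from left to right, this step is a 1,3-dipolar cycloaddition of a carbonyl oxide to an alkene.

What are the two molecules on the left? The carbonyl oxide is a chain of three heavy atoms. C6 carries two hydrogens and is double-bonded to O3, which bears the formal positive charge; O3 is singly bonded to O9, which bears the formal negative charge. The alkene is allylbenzene: C4 is a methylene end with two hydrogens, double-bonded to C5, which carries one hydrogen and the benzyl group.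

What stands on the right? The product is one neutral molecule with a saturated ring of five atoms, three carbons and two neighbouring oxygens. Its ring runs C5, C6, O3, O9, C4 and back to C5. The benzyl group stands on C5, between the ring methylene carbons C6 and C4.

How do the bonds change? C6-C5 forms between the carbon of the carbonyl oxide and the benzyl-bearing carbon of the alkene. O9-C4 forms between the terminal oxygen and the methylene end. C6-O3 drops to a single bond, and C5-C4 drops to a single bond. The formal charges on O3 and O9 are gone.

The two levels differ in how the energy is computed, not in the structures: the geometries are those of B3LYP-D3(BJ)/def2-SVP; all energies are electronic energies in the gas phase; reaction energies are differences between the separate, relaxed molecules of the two sides. This step's reaction energy is -67.5 kcal/mol at B3LYP-D3(BJ)/def2-SVP and -61.0 kcal/mol at B3LYP-D3(BJ)/def2-TZVP: a shift of +6.5 kcal/mol. For this class (241 counted steps), the median shift is +7.1 kcal/mol and eight of ten fall between +6.5 kcal/mol and +8.1 kcal/mol; among those counted, this step lies at the lower end of that span. Given a further step of the class, add 7.1 kcal/mol to its reaction energy at B3LYP-D3(BJ)/def2-SVP to estimate the one at B3LYP-D3(BJ)/def2-TZVP, with a margin of 1.0 kcal/mol (how far that span reaches from its median); what the margin covers is the shift's spread among the counted steps, not the error of either level. On this step: -67.5 kcal/mol plus 7.1 kcal/mol gives -60.4 kcal/mol; the calculation at B3LYP-D3(BJ)/def2-TZVP has -61.0 kcal/mol, 0.6 kcal/mol away, inside the margin. On the same geometries the more reliable ωB97M-V/def2-TZVP gives this step a reaction energy of -70.7 kcal/mol.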